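Student: Here is `CCC[C:2]1([Se@@:1](C)=[O:3])CC[CH2:4]1>>CCC[C:2]1=[CH:4]CC1.C[Se:1][OH:3]`; how much does its barrier depend on the kind of calculation, and what do I allow for on a next step of this sort?

Tutor: Start with the bonds that have to be made and broken: H4-O3 forms, while H4-C4 and C2-Se1 break. As drawn, from left to right, this step is a selenoxide syn elimination. The step has one reactant and gives two products. The reactant, `CCC[C:2]1([Se@@:1](C)=[O:3])CC[CH2:4]1`, is a selenoxide: Se1 carries a methyl group and the doubly bonded oxygen O3, and its third bond goes to C2. C2 belongs to a four-membered carbon ring and also bears a propyl chain, and it carries no hydrogen. Its ring neighbour C4 is a methylene carbon, and one of the two hydrogens on C4 is H4. The Se1-O3 bond drops to a single bond, and the C4-C2 bond rises to a double bond, which gives `CCC[C:2]1=[CH:4]CC1`, a cyclobutene with the propyl chain on C2 and one hydrogen on C4. The second product, `C[Se:1][OH:3]`, has Se1 bonded to its methyl group and to O3, and O3 now bears the former H4. Electronic energies in the gas phase, barriers from the reactant at its lowest located minimum; both levels on geometries from B3LYP-D3(BJ)/def2-SVP. This step's barrier is 20.9 kcal/mol at B3LYP-D3(BJ)/def2-SVP and 29.3 kcal/mol at ωB97M-V/def2-TZVP: it moves by +8.4 kcal/mol. In its class 151 steps are computed alike, median move +7.8 kcal/mol; between +6.2 kcal/mol and +9.4 kcal/mol fall eight of ten moves: this step lies inside that span. For a next step computed alike, put the ωB97M-V/def2-TZVP barrier at the B3LYP-D3(BJ)/def2-SVP barrier plus the class's median, allowance 1.6 kcal/mol: eight of ten or more of the steps counted came within the allowance. With nothing added this step's barriers at B3LYP-D3(BJ)/def2-SVP and at ωB97M-V/def2-TZVP lie 8.4 kcal/mol apart; adding the median gives 28.7 kcal/mol and leaves 0.6 kcal/mol: within the allowance. This step is one of the 151 steps counted.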